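`C/[CH:1]=[NH+:3]/[CH-:2]N.C[CH2:8]C`

Bonds to make, C2-C8 and C1-H8, and a bond to break, C8-H8: where do they lie in `C/[CH:1]=[NH+:3]/[CH-:2]N.C[CH2:8]C>>C[CH2:1][NH:3][CH:2](N)[CH:8](C)C`? A carbon-carbon bond forms, a carbon-hydrogen bond forms, a carbon-hydrogen bond breaks and a carbon-nitrogen double bond becomes a single bond: this pattern the step shares with the other members of its class, steps that start from two molecules, all from a public data set, all recomputed alike. Membership goes by the changing bonds and by which of them share an atom, not by what else the molecules bear; the largest member has 10 non-hydrogen atoms. Start with the left-hand molecule, `C/[CH:1]=[NH+:3]/[CH-:2]N`. What does it hold? Its reacting part is a chain of three atoms, C1, N3 and C2. C1 bears a methyl group and one hydrogen, and it has a double bond to N3. N3 bears one hydrogen and the formal positive charge. C2 is joined to N3 by a single bond and bears one hydrogen, an amino group and the formal negative charge. And the partner? That is propane, `C[CH2:8]C`, whose central carbon C8 bears two methyl groups and two hydrogens, one of them H8. Where does H8 go? It passes from C8 to C1, while C8 joins C2. C1-N3 drops to a single bond. At the saddle point the reacting atoms C1, N3, C2, C8 and H8 stand in a ring of five atoms. What is new in the product, `C[CH2:1][NH:3][CH:2](N)[CH:8](C)C`? It carries no formal charges: C1 is a methylene carbon holding the former H8, N3 is an amine nitrogen with single bonds to C1 and C2, and C2 now bears C8. Electronic energies in the gas phase, barriers from the separated molecules; both levels on geometries from B3LYP-D3(BJ)/def2-SVP. This step's barrier is 25.3 kcal/mol at B3LYP-D3(BJ)/def2-SVP and 27.7 kcal/mol at ωB97M-V/def2-TZVP: it moves by +2.4 kcal/mol. The class's own record, 78 steps computed alike: a median move of +3.1 kcal/mol, eight of ten from +1.0 kcal/mol to +6.3 kcal/mol: this step lies inside that span. The class's median move, +3.1 kcal/mol, is smaller than the allowance, so it is the allowance that counts; for a next step computed alike expect the barrier at ωB97M-V/def2-TZVP within 3.2 kcal/mol of its barrier at B3LYP-D3(BJ)/def2-SVP plus the class's median: it held in eight of ten or more of these steps. If nothing is added, this step's barrier at B3LYP-D3(BJ)/def2-SVP is 2.4 kcal/mol off the one at ωB97M-V/def2-TZVP; the sum with the median, 28.4 kcal/mol, is 0.7 kcal/mol off, within the allowance. This step belongs to the 78 steps counted.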